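We begin at the reactant end of the path, with the left-hand structure on the board, and we write the whole change out so that all of us can read it: `Clc1ccc([N+:10](=[CH2:3])[CH-:2]/[CH:4]=[CH:6]\[CH3:5])cc1>>Clc1ccc([N:10]([CH3:3])/[CH:2]=[CH:4]\[CH:6]=[CH2:5])cc1`. Let us walk through the left side atom by atom. N10 carries the chlorophenyl ring, a double bond to the methylene carbon C3 and a single bond to C2. N10 bears the formal positive charge and C2 the formal negative charge. From C2 the chain runs to C4, then by a double bond to C6, and on to the methyl carbon C5, which holds H5 among its three hydrogens. On the right side the former H5 is bonded to C3, now a methyl group on N10, and the chain C2, C4, C6, C5 has two double bonds, C4-C2 and C5-C6, with the formal charges gone.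

As drawn, from left to right, this step is a [1,6] shift of hydrogen from a methyl group, cis to the dipole on the far carbon of the vinyl group, to the methylene end of a vinyl azomethine ylide, giving an N-methyl-1-aminodiene.

Reading the two sides against each other, we see that H5-C5 breaks and H5-C3 forms. Around them the drawing shifts as well: C5-C6 rises to a double bond, C4-C2 rises to a double bond, C6-C4 drops to a single bond and N10-C3 drops to a single bond. Along the atoms C3, N10, C2, C4, C6 and C5 we count six, and H5 passes from one end of that chain to the other.

Let us fix our terms now. Here the level is B3LYP-D3(BJ)/def2-SVP in the gas phase, energies are told in electronic energy and a barrier is measured from the minimum at the reactant end of the path, save where something else is named. For the bonds, by bond order is meant the Wiberg bond order in the IAO basis, by charge the IAO charge.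

Our eyes go to H5, between its old partner C5 and its new partner C3. At 1% of the stretch of the path in which the bonds change, the electronic energy at B3LYP-D3(BJ)/def2-SVP in the gas phase is 0.8 kcal/mol above the minimum at the reactant end of the path, with H5-C3 at 1.93 Å (bond order 0.11), H5-C5 at 1.13 Å (0.84).

The path has a single stage. Where does the transition state lie? The transition state is reached at 32% of the stretch of the path in which the bonds change. How far have the two changing bonds come there? The two forming and breaking bonds have made 29% of their change in bond order at the transition state, on average: by that measure (under 40% early, over 60% late) it is early; where it lies on the way, in per cent of the stretch, is another measure. And how high is it? The calculation gives a 2.5 kcal/mol barrier above the minimum at the reactant end of the path, in electronic energy at B3LYP-D3(BJ)/def2-SVP in the gas phase. Beside that stands a 5.0 kcal/mol barrier above the minimum at the reactant end of the path, in electronic energy at ωB97M-V/def2-TZVP//B3LYP-D3(BJ)/def2-SVP in the gas phase.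

We go back to H5, with C3 and C5 on either side of it. At 48% of the stretch of the path in which the bonds change, the electronic energy at B3LYP-D3(BJ)/def2-SVP in the gas phase is 2.8 kcal/mol below the minimum at the reactant end of the path, with H5-C3 at 1.30 Å (bond order 0.62), H5-C5 at 1.48 Å (0.31). At 48% of that stretch the path is not yet at its end: the energy there lies 23.2 kcal/mol above the minimum at the product end of the path. For the step, the calculation has a -26.0 kcal/mol reaction energy between the minima at the two ends of the path, in electronic energy at B3LYP-D3(BJ)/def2-SVP in the gas phase.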